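In `CO[C:8](=[CH2:2])[CH2:5][O:3][C:9](C(F)(F)F)=[NH:6]>>CO[C:8]([CH2:2][NH:6][C:9](C(F)(F)F)=[O:3])=[CH2:5]`, N6-C2 has to be made and O3-C5 has to be broken. The starting molecule is an imidate that is also a methyl enol ether. C9 carries the trifluoromethyl group, a double bond to N6, which bears one hydrogen, and a single bond to O3. O3 is bonded to C5, a methylene carbon, and C5 is joined to C8. C8 bears the methoxy group and a double bond to C2, the methylene end of the chain. The reacting atoms form a ring of six at the saddle point, in a chair shape. In the same step C8-C2 drops to a single bond, C5-C8 rises to a double bond, N6-C9 drops to a single bond and C9-O3 rises to a double bond. What is new in the product is an amide unit at C9, with O3 as its carbonyl oxygen, and C5 as the methylene end beside the methoxy-bearing C8.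

Of this reaction's class 33 reactions are computed by us and summarised on a card (the numbers of one class's reactions, counted together); each is, as drawn, a [3,3]-sigmatropic rearrangement of an allylic imidate to an amide (the Overman type); all of them start from an allyl trifluoroacetimidate with a group on the middle carbon, or an (E) or (Z) group on the far end carbon of the allyl part, or an allyl trichloroacetimidate with an (E) group on the far end carbon of the allyl part; where a reaction has more than one path, the card counts the one that passes through a chair-shaped saddle point. All energies here are electronic, at ωB97M-V/def2-TZVP//B3LYP-D3(BJ)/def2-SVP in the gas phase, and a barrier is measured from the minimum at the reactant end of the path. On the card the middle eight tenths of the barriers run from 27.9 kcal/mol to 38.6 kcal/mol, around a median of 34.1 kcal/mol. The card's test on itself: each member is left out in turn and given the median of the others; the mean absolute error is 3.8 kcal/mol, and 33% of the estimates lie within two kcal/mol. This reaction's own estimate, made without it, is 33.8 kcal/mol. This reaction's own calculation finds a barrier of 41.4 kcal/mol. Of the card's barriers eight in ten fill a range, and this one lies over its upper end. By 7.6 kcal/mol the estimate is too low: a miss larger than the card's mean error, 3.8 kcal/mol. At the saddle point, eight of ten of the card's reactions show N6-C2 at 2.18 Å to 2.26 Å; estimate 2.22 Å, calculation 2.21 Å; eight of ten of the card's reactions show O3-C5 at 1.96 Å to 2.05 Å; estimate 2.01 Å, calculation 2.06 Å.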